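Two small molecules meet in `[CH:6]#[N+:3][S-:5].C=CC(=O)[CH:7]=[CH2:2]>>C=CC(=O)[C@H:7]1[CH:6]=[N:3][S:5][CH2:2]1`, and what stands on their reacting atoms can be read off the drawing. One partner is a nitrile sulfide, a chain of three heavy atoms. At one end of the chain, C6 bears a single hydrogen and a triple bond to N3. N3 in the middle carries the formal positive charge, and S5 at the other end carries the formal negative charge. The other partner is a divinyl ketone, a carbonyl group with a vinyl group on each side. The two vinyl groups are identical as drawn, and the labels pick out one of them. In that group, C7 is the inner carbon, bonded directly to the carbonyl carbon and bearing one hydrogen, while C2 is the methylene end. The carbonyl group and the unlabelled vinyl group appear unchanged in the product.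

The product shows which ends pair up. C6 is bonded to C7 and S5 is bonded to C2, so the carbon end of the chain meets the carbon next to the carbonyl group, and the sulfur end meets the methylene end. Counting round the product, C7, C6, N3, S5 and C2 make a five-membered ring with nitrogen and sulfur as neighbours. C7 is now a stereocentre, and the formal charges of the chain are gone. Every atom of both partners appears in the product, and the step is a cycloaddition of the three-atom chain across a carbon-carbon double bond. In the transition state, the carbonyl group is s-cis to the reacting C7-C2 double bond.

Each number in a solvent rests on single points at the gas-phase geometries, in electronic energy at B3LYP-D3(BJ)/def2-SVP, and is set against the gas phase; the barrier is counted from the complex of the two partners; up to 0.5 kcal/mol counts as about the same. For this cycloaddition the calculation finds a barrier of 6.6 kcal/mol in the gas phase. With the conductor-like model, acetonitrile raises the barrier by 0.7 kcal/mol; toluene raises it by 0.4 kcal/mol: the second counts as about the same as in the gas phase. With SMD, acetonitrile raises the barrier by 0.9 kcal/mol; toluene raises it by 0.7 kcal/mol. Which of the two continuum models is used, the conductor-like one or SMD, moves the barrier by no more than 0.5 kcal/mol for either solvent. In the product, S5 has single bonds to N3 and to C2. The charges are IAO charges. The labelled atoms are C6, N3 and S5 of the chain and C7 and C2 of the vinyl group: C6-C7 and S5-C2 form, C6-N3 goes from a triple to a double bond, and C7-C2 drops to a single bond. The labelled atoms bear 0.15 e more charge, whatever its sign, at the transition state than at the reactant end of the path. In every 100 steps computed alike whose labelled atoms bear over 0.10 e more charge, signs aside, at the transition state, acetonitrile in the conductor-like model lowers the barrier in 62, raises it in 17 and leaves it about the same in 21: this step belongs to the 17 with the higher barrier; in SMD acetonitrile raises this step's barrier.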